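`C[C:10](=[O:6])[C:3](c1ccco1)=[C:2]=[O:7].C1C[C:5](=[O:1])C1`

Let us put one carbon on the board, C3, and change only the group on it. The groups tried there are 2-furyl, isopropyl, 2-pyridyl, propyl, methoxymethyl, a saturated five-membered ring with two oxygens, 3-pyridyl, 4-pyridyl, acetoxymethyl and oxazol-2-yl. We take the 2-furyl member as our drawing: `C[C:10](=[O:6])[C:3](c1ccco1)=[C:2]=[O:7].C1C[C:5](=[O:1])C1>>C[C:10]1=[C:3](c2ccco2)[C:2](=[O:7])[O:1][C:5]2(CCC2)[O:6]1`. In `C[C:10](=[O:6])[C:3](c1ccco1)=[C:2]=[O:7]`, C3 is double-bonded to C2, C2 is double-bonded to O7, and C3 also carries C10, which holds a methyl group and a double bond to O6. The other molecule is the same ketone in all ten members, `[O:1]=[C:5]1CCC1`, and its carbonyl atoms are C5 and O1.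

What has to happen is the same every time. Two bonds form: O6-C5 and C2-O1. C10-C3 rises to a double bond. O6-C10 drops to a single bond, C3-C2 drops to a single bond, and C5-O1 drops to a single bond. The drawn product, `C[C:10]1=[C:3](c2ccco2)[C:2](=[O:7])[O:1][C:5]2(CCC2)[O:6]1`, holds a six-membered ring with two ring oxygens, and that ring shares one carbon with the four-membered ring of the ketone. Going round the new ring we meet C10, C3, C2, O1, C5 and O6.

Now let us take our time over what differs. Every group is bonded directly to C3, the carbon between C2 and C10, and C3 itself forms neither of the new bonds. We can sort the groups into five sets from the drawings alone. Two groups are unsaturated five-membered rings, 2-furyl and oxazol-2-yl (`CC(=O)C(=C=O)c1ncco1`); each has a ring oxygen beside the attached carbon, and oxazol-2-yl has a ring nitrogen on the other side of that carbon. Three groups are six-membered rings with one nitrogen. In 2-pyridyl (`CC(=O)C(=C=O)c1ccccn1`) the nitrogen stands beside the attached carbon, in 3-pyridyl (`CC(=O)C(=C=O)c1cccnc1`) one ring carbon lies between them, and in 4-pyridyl (`CC(=O)C(=C=O)c1ccncc1`) two ring carbons lie between them on either way round. Then comes the saturated five-membered ring (`CC(=O)C(=C=O)C1OCCO1`), whose attached carbon carries two oxygens. Propyl (`CCCC(=C=O)C(C)=O`) and isopropyl (`CC(=O)C(=C=O)C(C)C`) are plain hydrocarbon groups, the second branched at the attached carbon. Methoxymethyl (`COCC(=C=O)C(C)=O`) and acetoxymethyl (`CC(=O)OCC(=C=O)C(C)=O`) are chains with one oxygen on the attached carbon.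

How high is the barrier for each group, and which other quantity changes from member to member along with it? The drawings alone give us no heights, and we turn to the calculation. For every energy on this board, the level is ωB97M-V/def2-TZVP//B3LYP-D3(BJ)/def2-SVP in the gas phase and the energies are given in electronic energy, unless something else is named; a barrier is counted from the separated molecules.

We set the members side by side in pairs. Beside the branched chain goes the 2-furyl ring: the barrier in electronic energy above the separated molecules at ωB97M-V/def2-TZVP//B3LYP-D3(BJ)/def2-SVP in the gas phase for the isopropyl member, 7.4 kcal/mol, is higher than that for the 2-furyl member, 2.9 kcal/mol. Next we pair a nitrogen ring with the straight chain: the barrier in electronic energy above the separated molecules at ωB97M-V/def2-TZVP//B3LYP-D3(BJ)/def2-SVP in the gas phase for the 2-pyridyl member, 6.9 kcal/mol, and that for the propyl member, 6.3 kcal/mol, are about the same. The next two groups carry oxygen on the attached carbon, and for them the barrier in electronic energy above the separated molecules at ωB97M-V/def2-TZVP//B3LYP-D3(BJ)/def2-SVP in the gas phase for the 1,3-dioxolan-2-yl member, 5.7 kcal/mol, is higher than that for the methoxymethyl member, 3.6 kcal/mol. For the two remaining pyridyl groups, the barrier in electronic energy above the separated molecules at ωB97M-V/def2-TZVP//B3LYP-D3(BJ)/def2-SVP in the gas phase for the 3-pyridyl member, 3.9 kcal/mol, and that for the 4-pyridyl member, 4.0 kcal/mol, are about the same. The last pair on the board is a chain and a ring: the barrier in electronic energy above the separated molecules at ωB97M-V/def2-TZVP//B3LYP-D3(BJ)/def2-SVP in the gas phase for the oxazol-2-yl member, 3.8 kcal/mol, is lower than that for the acetoxymethyl member, 5.6 kcal/mol. Across the ten members the calculation gives a range of 4.5 kcal/mol between the lowest and the highest value of the barrier in electronic energy above the separated molecules at ωB97M-V/def2-TZVP//B3LYP-D3(BJ)/def2-SVP in the gas phase in the series.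

Next we look at the saddle point itself. For any talk of bonds here, the bond orders are of Wiberg's kind, in the IAO basis, at B3LYP-D3(BJ)/def2-SVP. The transition state is early in all ten members. How do the two new bonds stand within a single member? Take oxazol-2-yl, whose optimised structure has O6-C5 at 2.33 Å and C2-O1 at 1.98 Å at the transition state of the oxazol-2-yl member. O6-C5 has covered 10% of the way to its product bond order, and C2-O1 has covered 28% of the way to its product bond order. C2-O1 is further along than O6-C5 at the transition state of the oxazol-2-yl member. Now we bring the saturated ring to the same place on the board, where the optimised structure has O6-C5 at 2.19 Å and C2-O1 at 1.95 Å at the transition state of the 1,3-dioxolan-2-yl member. O6-C5 has covered 17% of the way to its product bond order, and C2-O1 has covered 30% of the way to its product bond order.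

One quantity remains for us to write down, the reaction energy, and we take it set by set. For the two unsaturated five-membered rings the calculation arrives at a reaction energy of -31.3 kcal/mol in electronic energy between the separate, relaxed molecules of the two sides at ωB97M-V/def2-TZVP//B3LYP-D3(BJ)/def2-SVP in the gas phase for the 2-furyl member and a reaction energy of -28.9 kcal/mol in electronic energy between the separate, relaxed molecules of the two sides at ωB97M-V/def2-TZVP//B3LYP-D3(BJ)/def2-SVP in the gas phase for the oxazol-2-yl member. The pyridyl groups come with a reaction energy of -28.1 kcal/mol in electronic energy between the separate, relaxed molecules of the two sides at ωB97M-V/def2-TZVP//B3LYP-D3(BJ)/def2-SVP in the gas phase for the 2-pyridyl member, a reaction energy of -31.9 kcal/mol in electronic energy between the separate, relaxed molecules of the two sides at ωB97M-V/def2-TZVP//B3LYP-D3(BJ)/def2-SVP in the gas phase for the 3-pyridyl member and a reaction energy of -31.3 kcal/mol in electronic energy between the separate, relaxed molecules of the two sides at ωB97M-V/def2-TZVP//B3LYP-D3(BJ)/def2-SVP in the gas phase for the 4-pyridyl member. The saturated ring has a reaction energy of -29.8 kcal/mol in electronic energy between the separate, relaxed molecules of the two sides at ωB97M-V/def2-TZVP//B3LYP-D3(BJ)/def2-SVP in the gas phase for the 1,3-dioxolan-2-yl member. The plain hydrocarbon groups have a reaction energy of -30.0 kcal/mol in electronic energy between the separate, relaxed molecules of the two sides at ωB97M-V/def2-TZVP//B3LYP-D3(BJ)/def2-SVP in the gas phase for the propyl member and a reaction energy of -28.8 kcal/mol in electronic energy between the separate, relaxed molecules of the two sides at ωB97M-V/def2-TZVP//B3LYP-D3(BJ)/def2-SVP in the gas phase for the isopropyl member. The chains with oxygen on the attached carbon have a reaction energy of -29.8 kcal/mol in electronic energy between the separate, relaxed molecules of the two sides at ωB97M-V/def2-TZVP//B3LYP-D3(BJ)/def2-SVP in the gas phase for the methoxymethyl member and a reaction energy of -29.9 kcal/mol in electronic energy between the separate, relaxed molecules of the two sides at ωB97M-V/def2-TZVP//B3LYP-D3(BJ)/def2-SVP in the gas phase for the acetoxymethyl member. Does the reaction energy go along with the barrier here? Among the ten members, in twenty of the twenty-one pairs that differ in both, the lower barrier in electronic energy above the separated molecules at ωB97M-V/def2-TZVP//B3LYP-D3(BJ)/def2-SVP in the gas phase goes with the lower reaction energy between the separate, relaxed molecules of the two sides, in the other one with the higher; in ten further pairs the barrier differs though the reaction energy does not.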